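`O=[C:4]([N:2]=[N+:5]=[N-:9])[c:8]1ccoc1`

What can be read off the drawing before anything is assumed? The carbonyl carbon C4 in `[N-:9]=[N+:5]=[N:2][C:4](=O)[c:8]1ccoc1` carries its oxygen, the azide chain through N2, and a furan ring through C8. Along the chain, N5 stands next to N2, and N9 closes it. On the product side the ring sits on N2, and N5 and N9 have left as `[N:9]#[N:5]`, with `O=[C:4]=[N:2][c:8]1ccoc1` remaining. C8-N2 forms, while C8-C4 and N2-N5 break.

As drawn, from left to right, this step is a Curtius rearrangement.

What should the structures lead one to suppose about the height of this step? The forecaster pictured the ring migrating in one motion as the dinitrogen unit left. It reasoned that a ring carbon should migrate more readily than an alkyl group. The forecaster argued that the ring's pi system would donate into the nitrogen. A barrier under that of a simple alkyl analogue was expected. For the energy of the whole step, the forecaster reasoned that the new triple bond and the cumulated double bonds should outweigh the azide and acyl bonds consumed.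

A height needs stated terms: what follows is electronic energy at ωB97M-V/def2-TZVP on geometries from B3LYP-D3(BJ)/def2-SVP in the gas phase wherever nothing else is named, with each barrier counted from the reactant at its lowest located minimum. For the saddle point of this step the calculation arrives at a barrier in electronic energy above the reactant at its lowest located minimum at ωB97M-V/def2-TZVP//B3LYP-D3(BJ)/def2-SVP in the gas phase that comes to 31.3 kcal/mol.

The blind forecast of 27.0 kcal/mol for the barrier in electronic energy above the reactant at its lowest located minimum at ωB97M-V/def2-TZVP//B3LYP-D3(BJ)/def2-SVP in the gas phase lies 4.3 kcal/mol under the calculated value.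

Is bare electronic energy the number to quote, though? Counting the vibrations at their zero point, the calculation has a barrier in electronic energy with zero-point energy above the reactant at its lowest located minimum at ωB97M-V/def2-TZVP//B3LYP-D3(BJ)/def2-SVP in the gas phase that comes to 28.3 kcal/mol. The enthalpy of activation is the heat content of the saddle point minus that of the reactant, with thermal motion and the pressure-volume term included beside the zero-point energy. For this step that quantity is a barrier in enthalpy above the reactant at its lowest located minimum at ωB97M-V/def2-TZVP//B3LYP-D3(BJ)/def2-SVP in the gas phase that comes to 28.8 kcal/mol.

Free energy is the next question, and the harmonic treatment answers it with a barrier in free energy (harmonic, 1 atm) above the reactant at its lowest located minimum at ωB97M-V/def2-TZVP//B3LYP-D3(BJ)/def2-SVP in the gas phase that comes to 27.4 kcal/mol. Can the softest vibrations be trusted in that count? Treating them separately, the calculation reaches a barrier in free energy (low modes after Grimme, 1 atm) above the reactant at its lowest located minimum at ωB97M-V/def2-TZVP//B3LYP-D3(BJ)/def2-SVP in the gas phase that comes to 27.7 kcal/mol. What, then, of the standard state? The harmonic treatment now brings a barrier in free energy (harmonic, 1 M) above the reactant at its lowest located minimum at ωB97M-V/def2-TZVP//B3LYP-D3(BJ)/def2-SVP in the gas phase that comes to 27.4 kcal/mol, and the treatment of low modes brings a barrier in free energy (low modes after Grimme, 1 M) above the reactant at its lowest located minimum at ωB97M-V/def2-TZVP//B3LYP-D3(BJ)/def2-SVP in the gas phase that comes to 27.7 kcal/mol.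

One question remains: where does the step end? Between reactant and separated products the calculation places a -49.6 kcal/mol reaction energy in electronic energy between the separate, relaxed molecules of the two sides at ωB97M-V/def2-TZVP//B3LYP-D3(BJ)/def2-SVP in the gas phase.

The blind forecast of -42.0 kcal/mol for the reaction energy in electronic energy between the separate, relaxed molecules of the two sides at ωB97M-V/def2-TZVP//B3LYP-D3(BJ)/def2-SVP in the gas phase lies 7.6 kcal/mol over the calculated value.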